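`COC[N:3]=[N+:4]=[N-:5].Clc1cccc([C:6]#[CH:9])c1`

Five atoms make up the ring in which the bonds change: N3, N4 and N5 of the azide chain, and C6 and C9 of the carbon-carbon triple bond. The step as drawn is `COC[N:3]=[N+:4]=[N-:5].Clc1cccc([C:6]#[CH:9])c1>>COC[n:3]1[n:4][n:5][cH:9][c:6]1-c1cccc(Cl)c1`. On the left stand two partners. In `COC[N:3]=[N+:4]=[N-:5]` the three nitrogens form a chain, with N3 carrying the methoxymethyl group, N4 the formal positive charge and N5 the formal negative charge. In `[CH:9]#[C:6]c1cccc(Cl)c1` C6 carries the chlorophenyl ring, C9 carries a hydrogen, and the triple bond joins the two carbons. On the right, `COC[n:3]1[n:4][n:5][cH:9][c:6]1-c1cccc(Cl)c1` holds the same atoms in a closed ring. Two bonds form, and each joins a nitrogen to a carbon: N3-C6 links the nitrogen with the methoxymethyl group to the carbon with the chlorophenyl ring, and N5-C9 links the terminal nitrogen to the carbon with the hydrogen. N4 stays bonded to N3 and N5, and C6 stays bonded to C9. The product as drawn carries no formal charges on the ring. The step drawn here, read from left to right, is a 1,3-dipolar cycloaddition of an azide to an alkyne. The path runs in one stage.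

For the bonds along the path, by bond order is meant the Wiberg bond order in the IAO basis. Throughout, energies are given in electronic energy at B3LYP-D3(BJ)/def2-SVP in the gas phase and a barrier is counted from the complex of the two partners, unless something else is named. The distances to watch run from N3 to C6 and from N5 to C9. Once 3% of the stretch of the path in which the bonds change lies behind, the electronic energy at B3LYP-D3(BJ)/def2-SVP in the gas phase has come to 12.1 kcal/mol above the complex of the two partners; N3-C6 measures 2.48 Å (bond order 0.07), N5-C9 measures 2.47 Å (0.08).

How high is the barrier on this path? The calculation gives a barrier of 18.6 kcal/mol at B3LYP-D3(BJ)/def2-SVP in the gas phase, in electronic energy, above the complex of the two partners. Beside it stands a barrier of 22.6 kcal/mol at ωB97M-V/def2-TZVP//B3LYP-D3(BJ)/def2-SVP in the gas phase, in electronic energy, above the complex of the two partners. Where on the path does the transition state stand? The transition state lies at 30% of the stretch of the path in which the bonds change. How far have the two forming bonds come at that point? At the transition state the two forming bonds stand, on average, at 22% of their change in bond order; under 40% counts as early and over 60% as late, so it is early; the per cent of the stretch measures something else, the place on the way.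

Past the transition state, the bonds to look at are again N3-C6 and N5-C9. Once 76% of the stretch of the path in which the bonds change lies behind, the electronic energy at B3LYP-D3(BJ)/def2-SVP in the gas phase has come to 21.6 kcal/mol below the complex of the two partners; N3-C6 measures 1.76 Å (bond order 0.85), N5-C9 measures 1.55 Å (1.06). At 76% of that stretch the path is not yet at its end: the energy there lies 43.0 kcal/mol above the minimum at the product end of the path. The step has a reaction energy of -64.6 kcal/mol at B3LYP-D3(BJ)/def2-SVP in the gas phase, in electronic energy, between the minima at the two ends of the path.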